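`C[C@@:6]1(c2cccc([N+](=O)[O-])c2)[CH:4]=[CH:1][CH2:2]1>>C/[C:6](c1cccc([N+](=O)[O-])c1)=[CH:4]/[CH:1]=[CH2:2]`

`C[C@@:6]1(c2ccccc2F)[CH:4]=[CH:1][CH2:2]1>>C/[C:6](c1ccccc1F)=[CH:4]/[CH:1]=[CH2:2]`

As drawn, from left to right, either reaction is an electrocyclic ring opening of a cyclobutene.

The single change between the two structures lies in the aryl group on C6: the 3-nitrophenyl member carries a nitro group at the meta position of that ring, counted from the ring carbon bonded to C6, and the 2-fluorophenyl member carries a fluorine atom at the ortho position. Each reactant is a cyclobutene with C6, C4, C1 and C2 as its four ring atoms. C4 and C1 share the ring double bond, C2 is a methylene carbon, and C6 is a quaternary carbon bearing a methyl group and the aryl group. In both reactions one bond breaks, C6-C2, and none forms. C6-C4 rises to a double bond, C1-C2 rises to a double bond, and C4-C1 drops to a single bond. C6 is thus an atom that loses a bond, and the aryl group stands directly on it. The nitro group and the fluorine atom each sit on the aryl ring, away from the reacting atoms. Each product is an open-chain diene with its four carbons in the sequence C6, C4, C1, C2, a methylene end at C2, and the methyl and aryl groups on C6.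

All barriers here come from one level, B3LYP-D3(BJ)/def2-SVP, in the gas phase; both kinds of energy are computed on one set of geometries, optimised at B3LYP-D3(BJ)/def2-SVP, with the harmonic frequencies from there; at 1.0 kcal/mol or less a gap counts as too close to call; for either member a barrier is the height above the reactant at its lowest located minimum; a free energy here means 298.15 K and an ideal gas at 1 atm for every molecule. In electronic energy the calculation gives 32.7 kcal/mol for the 3-nitrophenyl member and 34.0 kcal/mol for the 2-fluorophenyl member, a gap of 1.3 kcal/mol with the 3-nitrophenyl member as the lower. The 3-nitrophenyl member's barrier stands at 30.2 kcal/mol and the 2-fluorophenyl member's at 31.1 kcal/mol in free energy: the two lie 0.9 kcal/mol apart, too close to call. The barriers move by -2.5 kcal/mol for the 3-nitrophenyl member and by -2.9 kcal/mol for the 2-fluorophenyl member between electronic energy and free energy; taken as the 2-fluorophenyl member's barrier less the 3-nitrophenyl member's, the gap is +1.3 kcal/mol in electronic energy and +0.9 kcal/mol in free energy, a move of 0.4 kcal/mol. For the 177 pairs counted in this class, which 120 reactions make up, a single barrier moves by a median of 1.7 kcal/mol, the gap of a pair by a median of 0.4 kcal/mol, signs left aside; eight of ten gaps stay within 0.7 kcal/mol; among the 110 pairs with a called gap in electronic energy the order is the same in free energy for 100, the other way round for none and too close to call for 10; this pair is one of those counted. With a further pair of the class in view, carry the gap over from electronic energy to free energy unchanged and allow 0.7 kcal/mol, which covers eight cases of ten; a single barrier is another matter: its median move, 1.7 kcal/mol, is at least twice the gap's, 0.4 kcal/mol; these numbers are on the change of the kind of energy alone, not on how true the harmonic treatment is. With 0.4 kcal/mol, the move of this pair's gap lies within the allowance of 0.7 kcal/mol; the 3-nitrophenyl member has the lower barrier in electronic energy; in free energy the two are too close to call.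

How often such an estimate holds was counted on some computed cases of the class; for further cases it may hold less often.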